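Start with the drawing, `Br[C:9]1=[CH:8][C@H:3]([SiH3:4])[CH:7]=[CH:5]1>>Br[C:9]1=[CH:5][C@@H:7]([SiH3:4])[CH:3]=[CH:8]1`. The silyl group sits on C3, the one saturated ring carbon, and C3 has C7 and C8 as its ring neighbours. The bromine stands on C9, which is joined to C8 and C5. What must change? Si4-C7 forms and Si4-C3 breaks. C3-C8 and C5-C9 each rise to a double bond, while C7-C5 and C9-C8 each drop to a single bond.

As drawn, from left to right, this step is a [1,5]-sigmatropic shift of a silyl group around a cyclopentadiene ring.

How high should that climb be? The forecaster reasoned that large, polarizable silicon would share its long, weak bonds between two ring carbons in a bridged, symmetric transition state. The forecaster thought the bond to silicon would be only partly broken at the top, and it reasoned that this would keep the barrier down. And what about the two ends of the step? The forecaster mistook them for positional isomers, when they are in fact mirror images, and reasoned that bromine on a diene carbon should favour conjugation with the neighbouring double bond in both isomers, so the two should lie close in energy. The forecaster wrongly judged the product to be a slightly less substituted arrangement, though its substitution is the same as the reactant's, and it expected the product to lie almost level with the reactant and slightly above it.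

Now you need a convention: energies are given in electronic energy at ωB97M-V/def2-TZVP//B3LYP-D3(BJ)/def2-SVP in the gas phase, unless something else is named, and a barrier is counted from the reactant at its lowest located minimum. For this shift the calculation finds a barrier of 13.0 kcal/mol in electronic energy above the reactant at its lowest located minimum at ωB97M-V/def2-TZVP//B3LYP-D3(BJ)/def2-SVP in the gas phase. The blind forecast of 22.0 kcal/mol for the barrier in electronic energy above the reactant at its lowest located minimum at ωB97M-V/def2-TZVP//B3LYP-D3(BJ)/def2-SVP in the gas phase was 9.0 kcal/mol too high.

That is one number for one saddle point, so what do you get if you change the kind of energy? Your next stop is a barrier of 12.8 kcal/mol in electronic energy with zero-point energy above the reactant at its lowest located minimum at ωB97M-V/def2-TZVP//B3LYP-D3(BJ)/def2-SVP in the gas phase. The calculation then arrives at a barrier of 12.4 kcal/mol in enthalpy above the reactant at its lowest located minimum at ωB97M-V/def2-TZVP//B3LYP-D3(BJ)/def2-SVP in the gas phase.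

What is the free energy of activation? It is the height of the saddle point that enters the rate constant, with the thermal terms counted in. Here you read a barrier of 13.4 kcal/mol in free energy (harmonic, 1 atm) above the reactant at its lowest located minimum at ωB97M-V/def2-TZVP//B3LYP-D3(BJ)/def2-SVP in the gas phase. Change the standard state and you have a barrier of 13.4 kcal/mol in free energy (harmonic, 1 M) above the reactant at its lowest located minimum at ωB97M-V/def2-TZVP//B3LYP-D3(BJ)/def2-SVP in the gas phase. Treat the soft vibrations differently and you reach a barrier of 13.3 kcal/mol in free energy (low modes after Grimme, 1 atm) above the reactant at its lowest located minimum at ωB97M-V/def2-TZVP//B3LYP-D3(BJ)/def2-SVP in the gas phase. The last entry of this series is a barrier of 13.3 kcal/mol in free energy (low modes after Grimme, 1 M) above the reactant at its lowest located minimum at ωB97M-V/def2-TZVP//B3LYP-D3(BJ)/def2-SVP in the gas phase.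

Now keep the optimised structures and ask other methods for the energy: the barrier in electronic energy above the reactant at its lowest located minimum in the gas phase, always with the saddle point and the minima on both sides as optimised at B3LYP-D3(BJ)/def2-SVP, comes to 14.4 kcal/mol at B3LYP-D3(BJ)/def2-SVP, 14.3 kcal/mol at B3LYP-D3(BJ)/def2-TZVP, 12.3 kcal/mol at M06-2X/6-31G(d), 11.5 kcal/mol at PBE0-D3(BJ)/def2-TZVP and 13.0 kcal/mol at ωB97M-V/def2-TZVP. Take the comparisons one at a time. Set against B3LYP-D3(BJ)/def2-SVP, B3LYP-D3(BJ)/def2-TZVP//B3LYP-D3(BJ)/def2-SVP moves the barrier, counted from the reactant at its lowest located minimum, by 0.1 kcal/mol, which counts as about the same, both in electronic energy in the gas phase. Next, set against B3LYP-D3(BJ)/def2-SVP, M06-2X/6-31G(d)//B3LYP-D3(BJ)/def2-SVP lowers the barrier, counted from the reactant at its lowest located minimum, by 2.1 kcal/mol, both in electronic energy in the gas phase. And set against B3LYP-D3(BJ)/def2-SVP, PBE0-D3(BJ)/def2-TZVP//B3LYP-D3(BJ)/def2-SVP lowers the barrier, counted from the reactant at its lowest located minimum, by 3.0 kcal/mol, both in electronic energy in the gas phase.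

Where does the step lead? The path ends with a reaction energy in electronic energy between the minima at the two ends of the path at ωB97M-V/def2-TZVP//B3LYP-D3(BJ)/def2-SVP in the gas phase that comes to 0.0 kcal/mol. The two sides show a reaction energy in electronic energy between the separate, relaxed molecules of the two sides at ωB97M-V/def2-TZVP//B3LYP-D3(BJ)/def2-SVP in the gas phase that comes to 0.0 kcal/mol. The blind forecast of 0.5 kcal/mol for the reaction energy in electronic energy between the separate, relaxed molecules of the two sides at ωB97M-V/def2-TZVP//B3LYP-D3(BJ)/def2-SVP in the gas phase was 0.5 kcal/mol too high, which counts as a hit.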